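The bonds to be made and broken stand in the reaction as drawn, `Br[C:4](=[CH2:2])/[CH:3]=[CH:1]\[CH3:7]>>Br/[C:4]([CH3:2])=[CH:3]/[CH:1]=[CH2:7]`: H7-C2 forms and H7-C7 breaks. As drawn, from left to right, this step is a [1,5]-sigmatropic hydrogen shift.

What is the reactant? It is a diene that bears a bromine, an open chain of five carbons in the order C2, C4, C3, C1, C7. C2 is a terminal methylene carbon with two hydrogens, joined by a double bond to C4. C4 bears the bromine and no hydrogen, and a single bond links it to C3. C3 and C1 carry one hydrogen each and share the second double bond. That double bond is drawn cis, with C4 on C3 and C7 on C1 on the same side. C7 is the methyl carbon at the other end of the chain, and H7 is one of its three hydrogens.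

Where does H7 go? H7-C7 breaks and H7-C2 forms, so H7 passes from one terminal carbon of the chain to the other.

What happens in the carbon chain? All five carbons stay linked in the same order, and the bromine stays on C4. C7-C1 rises to a double bond, and C3-C4 rises to a double bond. C1-C3 drops to a single bond, and C4-C2 drops to a single bond.

What is new in the product? C7 is now a terminal methylene carbon, and C2 is a methyl carbon on C4. As drawn, the new double bond at C4 has C2 on the same side as C1 and the bromine on the opposite side.

Gas phase, electronic energies, barriers from the reactant at its lowest located minimum; the geometries come from B3LYP-D3(BJ)/def2-SVP. This step's barrier is 33.0 kcal/mol at B3LYP-D3(BJ)/def2-SVP and 37.2 kcal/mol at ωB97M-V/def2-TZVP: it moves by +4.2 kcal/mol. The 502 steps of its class computed alike show +3.3 kcal/mol in the median for that change, eight of ten between +0.8 kcal/mol and +4.5 kcal/mol: this step lies inside that span. What to allow for on a next step of this class computed alike: 2.5 kcal/mol around the barrier at B3LYP-D3(BJ)/def2-SVP with the class's median added, as in eight of ten or more of these steps. For this step too the sum came within the allowance: 36.3 kcal/mol, 0.9 kcal/mol from its barrier at ωB97M-V/def2-TZVP.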